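In `[BH3-:1][NH3+:5].C[C:6](c1cccc(OC(F)(F)F)c1)=[O:7]>>[BH2:1][NH2:5].C[C@@H:6](c1cccc(OC(F)(F)F)c1)[OH:7]`, the bonds H5-O7 and H1-C6 have to form, while H5-N5 and B1-H1 have to break. As drawn, from left to right, this step is a transfer of two hydrogens from an amine borane to a carbonyl group. On the left, boron B1 carries H1 and nitrogen N5 carries H5. H1 leaves B1 and ends on the carbonyl carbon C6, and H5 leaves N5 and ends on the carbonyl oxygen O7. In the same step, C6-O7 drops to a single bond. The ketone `CC(=O)c1cccc(OC(F)(F)F)c1` thereby becomes the alcohol `C[C@H](O)c1cccc(OC(F)(F)F)c1`, and `[BH3-][NH3+]` becomes `BN`.

The saddle point and the minima on both sides were optimised at B3LYP-D3(BJ)/def2-SVP; every other level named here is a single point on those geometries. How high is the barrier of this step, what reaction energy goes with it, and by how much do these numbers differ between levels? What follows is electronic energy at B3LYP-D3(BJ)/def2-SVP in the gas phase wherever nothing else is named, with each barrier counted from the complex of the two partners. The calculation gives the step a 15.0 kcal/mol barrier in electronic energy above the complex of the two partners at B3LYP-D3(BJ)/def2-SVP in the gas phase. With it comes a -11.6 kcal/mol reaction energy in electronic energy between the minima at the two ends of the path at B3LYP-D3(BJ)/def2-SVP in the gas phase.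

What do the numbers become once the dispersion term is left out? The step then faces a 17.8 kcal/mol barrier in electronic energy above the complex of the two partners at B3LYP/def2-SVP//B3LYP-D3(BJ)/def2-SVP in the gas phase, and the two ends of the path are separated by a -9.7 kcal/mol reaction energy in electronic energy between the minima at the two ends of the path at B3LYP/def2-SVP//B3LYP-D3(BJ)/def2-SVP in the gas phase. At B3LYP-D3(BJ)/def2-SVP, in electronic energy, the D3(BJ) dispersion term lowers the barrier, counted from the complex of the two partners, by 2.8 kcal/mol.

What do the numbers become with another basis set? On the same geometries, the step has a 17.9 kcal/mol barrier in electronic energy above the complex of the two partners at B3LYP-D3(BJ)/6-31G(d)//B3LYP-D3(BJ)/def2-SVP in the gas phase, along with a -9.1 kcal/mol reaction energy in electronic energy between the minima at the two ends of the path at B3LYP-D3(BJ)/6-31G(d)//B3LYP-D3(BJ)/def2-SVP in the gas phase. Going from B3LYP-D3(BJ)/def2-SVP to B3LYP-D3(BJ)/6-31G(d)//B3LYP-D3(BJ)/def2-SVP, in electronic energy in the gas phase, raises the barrier, counted from the complex of the two partners, by 2.9 kcal/mol. And with that basis set and the dispersion term left out? The computed values on the same geometries are a 20.6 kcal/mol barrier in electronic energy above the complex of the two partners at B3LYP/6-31G(d)//B3LYP-D3(BJ)/def2-SVP in the gas phase and a -7.2 kcal/mol reaction energy in electronic energy between the minima at the two ends of the path at B3LYP/6-31G(d)//B3LYP-D3(BJ)/def2-SVP in the gas phase. Going from B3LYP-D3(BJ)/def2-SVP to B3LYP/6-31G(d)//B3LYP-D3(BJ)/def2-SVP, in electronic energy in the gas phase, raises the barrier, counted from the complex of the two partners, by 5.6 kcal/mol.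

And with one other functional on the basis set of the optimisation? On the same geometries, the step stands at a 12.0 kcal/mol barrier in electronic energy above the complex of the two partners at PBE0-D3(BJ)/def2-SVP//B3LYP-D3(BJ)/def2-SVP in the gas phase, with a -11.8 kcal/mol reaction energy in electronic energy between the minima at the two ends of the path at PBE0-D3(BJ)/def2-SVP//B3LYP-D3(BJ)/def2-SVP in the gas phase. Going from B3LYP-D3(BJ)/def2-SVP to PBE0-D3(BJ)/def2-SVP//B3LYP-D3(BJ)/def2-SVP, in electronic energy in the gas phase, lowers the barrier, counted from the complex of the two partners, by 3.0 kcal/mol.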